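What sits where in `CC(C)/[CH:6]=[S+:3]/[O-:2].C[C:7]#[C:9]c1ccccn1>>CC(C)[C@@H:6]1[S:3][O:2][C:9](c2ccccn2)=[C:7]1C`? C6 carries an isopropyl group and one hydrogen and is double-bonded to S3, and S3 holds O2, drawn with a positive charge on sulfur and a negative charge on oxygen. On the alkyne, C7 carries a methyl group and C9 carries a pyridine ring, attached through the ring carbon next to the nitrogen. As drawn, from left to right, this step is a 1,3-dipolar cycloaddition of a sulfine (a thiocarbonyl oxide) to an alkyne. Reading across to the drawn product `C[C:7]1=[C:9](c2ccccn2)[O:2][S:3][C@H:6]1C(C)C`: C6-C7 is a new bond, O2-C9 is a new bond, C6-S3 drops to a single bond, and C7-C9, triple on the left, stands as a double bond on the right. C6, S3, O2, C9 and C7 make up a five-membered ring in the product, with the isopropyl group still on C6, the methyl group on C7 and the pyridine ring on C9. At the saddle point the reacting atoms form a ring of five atoms.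

The saddle point and the minima on both sides were optimised at B3LYP-D3(BJ)/def2-SVP, the geometry's own level. B3LYP/6-31G(d) and M06-2X/6-311+G(d,p) come in as single points on those geometries. Questions to keep open: how high is the barrier at each of the three levels, what is the reaction energy at each, and by how much does the barrier at each single-point level differ from the one at the geometry's own level?

Barriers are counted from the separated molecules; unless something else is named they are given in electronic energy, in the gas phase, at B3LYP-D3(BJ)/def2-SVP. The step starts with a barrier in electronic energy above the separated molecules at B3LYP-D3(BJ)/def2-SVP in the gas phase that comes to 11.8 kcal/mol. Taking the single points one at a time, the calculation has a barrier in electronic energy above the separated molecules at B3LYP/6-31G(d)//B3LYP-D3(BJ)/def2-SVP in the gas phase that comes to 22.1 kcal/mol. The remaining level brings a barrier in electronic energy above the separated molecules at M06-2X/6-311+G(d,p)//B3LYP-D3(BJ)/def2-SVP in the gas phase that comes to 17.6 kcal/mol.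

Now the product side, from the two molecules to the ring. Here the step shows a reaction energy in electronic energy between the separate, relaxed molecules of the two sides at B3LYP-D3(BJ)/def2-SVP in the gas phase that comes to -66.4 kcal/mol. The single points, in the same order, begin with a reaction energy in electronic energy between the separate, relaxed molecules of the two sides at B3LYP/6-31G(d)//B3LYP-D3(BJ)/def2-SVP in the gas phase that comes to -53.0 kcal/mol. Closing the set is a reaction energy in electronic energy between the separate, relaxed molecules of the two sides at M06-2X/6-311+G(d,p)//B3LYP-D3(BJ)/def2-SVP in the gas phase that comes to -63.1 kcal/mol.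

Last, the shifts of the barrier, in the same order of levels. Going from B3LYP-D3(BJ)/def2-SVP to B3LYP/6-31G(d)//B3LYP-D3(BJ)/def2-SVP, in electronic energy in the gas phase, raises the barrier, counted from the separated molecules, by 10.3 kcal/mol. For the remaining level, going from B3LYP-D3(BJ)/def2-SVP to M06-2X/6-311+G(d,p)//B3LYP-D3(BJ)/def2-SVP, in electronic energy in the gas phase, raises the barrier, counted from the separated molecules, by 5.8 kcal/mol. Outside that comparison, ωB97M-V/def2-TZVP, which benchmarks usually find more accurate, gives this step a barrier of 22.9 kcal/mol and a reaction energy of -53.0 kcal/mol on the same geometries.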